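`C[Se@:2](=[O:8])[C:6](C)(CC#N)[CH3:5]>>C[Se:2][OH:8].C[C:6](CC#N)=[CH2:5]`

`C[Se@:2](=[O:8])[C:6](C)(Cc1c(F)c(F)c(F)c(F)c1F)[CH3:5]>>C[Se:2][OH:8].C[C:6](Cc1c(F)c(F)c(F)c(F)c1F)=[CH2:5]`

As drawn, from left to right, either reaction is a selenoxide syn elimination.

The single change between the two structures is one group: the cyano member carries a cyano group where the pentafluorophenyl member carries a pentafluorophenyl ring. Each reactant is a selenoxide in which Se2 bears a methyl group, the oxygen O8 through a double bond, and the tertiary carbon C6. Besides Se2, C6 holds three carbon substituents: a methyl group, the methyl carbon C5 with its hydrogen H5, and a methylene carbon. This methylene carbon carries the changed group, attached through the nitrile carbon in the cyano member and through a ring carbon in the pentafluorophenyl member. One carbon, the methylene, thus separates the group from C6, and the group is bonded to no reacting atom. In both reactions H5 passes from C5 to O8: H5-O8 forms, while H5-C5 and C6-Se2 break. C5-C6 rises to a double bond, and Se2-O8, drawn double in the selenoxide, is drawn single in the selenium product. That product is the same for both members: methaneselenenic acid, with Se2 bonded to its methyl group and to the hydroxyl group made of O8 and the former H5. The other product of each member is an alkene, in which C5 is a terminal methylene end and C6 retains its methyl group and the methylene carbon with the changed group.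

Each structure is the one optimised in the gas phase, with the solvent model added by a single-point calculation; electronic energy and the level B3LYP-D3(BJ)/def2-SVP apply to every barrier here; at 1.0 kcal/mol or less a gap counts as too close to call; a barrier means, for both members, the height above the reactant at its lowest located minimum.

In the gas phase the calculation gives 17.2 kcal/mol for the cyano member and 18.4 kcal/mol for the pentafluorophenyl member: the two lie 1.2 kcal/mol apart, and the cyano member has the lower barrier.

In a conductor-like polarizable continuum model of toluene the barrier is 18.4 kcal/mol for the cyano member and 19.4 kcal/mol for the pentafluorophenyl member; the gap, 1.0 kcal/mol, is too close to call.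

Between the gas phase and the conductor-like model of toluene the two barriers move by +1.2 kcal/mol (the cyano member) and +1.0 kcal/mol (the pentafluorophenyl member); the gap between the two, counted as the pentafluorophenyl member's barrier less the cyano member's, changes from +1.2 kcal/mol to +1.0 kcal/mol, by 0.2 kcal/mol.

Across 76 counted pairs of 74 reactions in this class, a single barrier moves by a median of 0.9 kcal/mol, the gap of a pair by a median of 0.4 kcal/mol, signs left aside; eight of ten gaps stay within 0.6 kcal/mol; where the gap is called in the gas phase, in 50 pairs, the order holds in the conductor-like model of toluene in 44, turns in none and is too close to call in 6; this pair is among those counted.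

Where a further pair of the class comes in, the gap in the conductor-like model of toluene is usually found within 0.6 kcal/mol of the gap in the gas phase; a barrier by itself moves by 0.9 kcal/mol in the median, at least twice as far as a gap (0.4 kcal/mol); what is counted is what the change of medium does to a pair's gap, not the error of the continuum model.

This pair's own move of the gap, 0.2 kcal/mol, lies within the 0.6 kcal/mol that covers eight cases of ten; the pair's order, called in the gas phase, comes too close to call in the conductor-like model of toluene.

How often such an estimate holds was counted on some computed cases of the class; for further cases it may hold less often.

The gas-phase barriers are better taken from ωB97M-V/def2-TZVP, which on the same geometries gives 24.9 kcal/mol for the cyano member and 25.6 kcal/mol for the pentafluorophenyl member.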